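Start with the fork. Every path here begins from the same pair of molecules, the diene `Cl[C:8]1=[CH:5]C[CH:4]=[CH:3]1` and the alkene `[CH2:1]=[CH:7]C(=O)NC`. In the diene ring, C8 carries the chlorine and is double-bonded to C5, C4 is double-bonded to C3, and a ring methylene links C5 to C4. The open ends are C5 and C4. In the alkene, C7 bears the amide group and C1 is the methylene end.

Two things differ between the paths. One is the pairing of the ends. On the meta paths C5-C7 and C4-C1 form, leaving the amide-bearing C7 bonded to C5, right beside the chlorine-bearing C8. On the para paths C5-C1 and C4-C7 form, leaving C7 bonded to C4, with C3 standing between C4 and C8. The other difference is the name: each pairing comes as exo and as endo. That gives four paths: exo meta, endo para, endo meta and exo para.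

The rest of the change is shared. On all four, C8-C3 rises to a double bond, while C5-C8, C3-C4 and C7-C1 drop to single bonds. At each transition state the reacting atoms form a ring of six atoms, and in each product the old ring methylene ends up as the bridge between C5 and C4.

Open questions for later me. What do the two new bonds look like at each transition state? How high is each barrier from the common zero? Do any of the paths stand apart?

Geometry first, path by path. Take exo meta. The optimised structure has lengths of 2.31 Å for C5-C7 and 2.14 Å for C4-C1 at the transition state of the exo meta path. Now endo para, with the other pairing. Its saddle point has lengths of 2.09 Å for C5-C1 and 2.41 Å for C4-C7 at the transition state of the endo para path. Endo meta goes back to the pairing of exo meta. The optimised geometry has lengths of 2.37 Å for C5-C7 and 2.10 Å for C4-C1 at the transition state of the endo meta path. Then exo para, with the pairing of endo para. Here the structure has lengths of 2.08 Å for C5-C1 and 2.40 Å for C4-C7 at the transition state of the exo para path.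

For the heights, the level is ωB97M-V/def2-TZVP//B3LYP-D3(BJ)/def2-SVP in the gas phase and the energies are given in electronic energy, unless something else is named; a barrier is counted from the separated molecules. Back to exo meta: in the calculation this path has a 12.7 kcal/mol barrier in electronic energy above the separated molecules at ωB97M-V/def2-TZVP//B3LYP-D3(BJ)/def2-SVP in the gas phase on the exo meta path. Its product `CNC(=O)[C@H]1C[C@@H]2C=C(Cl)[C@H]1C2` comes with a reaction energy on the exo meta path of -32.1 kcal/mol in electronic energy between the separate, relaxed molecules of the two sides at ωB97M-V/def2-TZVP//B3LYP-D3(BJ)/def2-SVP in the gas phase.

Computed, endo para shows a 13.2 kcal/mol barrier in electronic energy above the separated molecules at ωB97M-V/def2-TZVP//B3LYP-D3(BJ)/def2-SVP in the gas phase on the endo para path. Its product `CNC(=O)[C@H]1C[C@@H]2C[C@H]1C=C2Cl` comes with a reaction energy on the endo para path of -30.8 kcal/mol in electronic energy between the separate, relaxed molecules of the two sides at ωB97M-V/def2-TZVP//B3LYP-D3(BJ)/def2-SVP in the gas phase.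

The calculation puts endo meta at a 13.6 kcal/mol barrier in electronic energy above the separated molecules at ωB97M-V/def2-TZVP//B3LYP-D3(BJ)/def2-SVP in the gas phase on the endo meta path. Its product `CNC(=O)[C@H]1C[C@H]2C=C(Cl)[C@@H]1C2` comes with a reaction energy on the endo meta path of -31.2 kcal/mol in electronic energy between the separate, relaxed molecules of the two sides at ωB97M-V/def2-TZVP//B3LYP-D3(BJ)/def2-SVP in the gas phase.

Exo para comes to a 12.4 kcal/mol barrier in electronic energy above the separated molecules at ωB97M-V/def2-TZVP//B3LYP-D3(BJ)/def2-SVP in the gas phase on the exo para path. Its product `CNC(=O)[C@H]1C[C@H]2C[C@@H]1C=C2Cl` comes with a reaction energy on the exo para path of -32.0 kcal/mol in electronic energy between the separate, relaxed molecules of the two sides at ωB97M-V/def2-TZVP//B3LYP-D3(BJ)/def2-SVP in the gas phase.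

Now the paths side by side. Within the exo pair, the barrier in electronic energy above the separated molecules at ωB97M-V/def2-TZVP//B3LYP-D3(BJ)/def2-SVP in the gas phase of the exo para path and that of the exo meta path lie 0.3 kcal/mol apart, which counts as about the same. The exo para path and the exo meta path lie too close to name a winner. Within the para pair, the barrier in electronic energy above the separated molecules at ωB97M-V/def2-TZVP//B3LYP-D3(BJ)/def2-SVP in the gas phase of the exo para path and that of the endo para path lie 0.8 kcal/mol apart, which counts as about the same. Within the endo pair, the barrier in electronic energy above the separated molecules at ωB97M-V/def2-TZVP//B3LYP-D3(BJ)/def2-SVP in the gas phase on the endo para path, 13.2 kcal/mol, and that on the endo meta path, 13.6 kcal/mol, are about the same. The remaining contrast goes across both names and both pairings: the barrier in electronic energy above the separated molecules at ωB97M-V/def2-TZVP//B3LYP-D3(BJ)/def2-SVP in the gas phase on the exo para path, 12.4 kcal/mol, is lower than that on the endo meta path, 13.6 kcal/mol. The full spread is a range of 1.2 kcal/mol between the lowest and the highest value of the barrier in electronic energy above the separated molecules at ωB97M-V/def2-TZVP//B3LYP-D3(BJ)/def2-SVP in the gas phase in the series.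

What differs at the transition states themselves? Bond orders help here, and the bond orders are of Wiberg's kind, in the IAO basis, at B3LYP-D3(BJ)/def2-SVP. On the meta pairing, C5-C7 stands at 34% of its change in bond order at the transition state of the exo meta path, and C4-C1 stands at 44% of its change in bond order. Under the endo name, C5-C7 stands at 32% of its change in bond order at the transition state of the endo meta path, and C4-C1 stands at 45% of its change in bond order.

Which new bond has come further on the para pairing? At the transition state of the endo para path, C5-C1 is further along than C4-C7. In bond order, C5-C1 stands at 45% of its change in bond order at the transition state of the endo para path, and C4-C7 stands at 29% of its change in bond order. The exo partner gets the same question. At the transition state of the exo para path, C4-C7 is less advanced than C5-C1. In bond order, C5-C1 stands at 46% of its change in bond order at the transition state of the exo para path, and C4-C7 stands at 30% of its change in bond order.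

One last question, for all four at once: where on the path does the transition state stand? The transition state is early in all four paths.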